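The bonds to be made in `Cl[C:9]#[N+:3][O-:4].CC(C)C(=O)[CH:5]=[CH2:8]>>CC(C)C(=O)[C@@H:5]1[O:4][N:3]=[C:9](Cl)[CH2:8]1` are C9-C8 and O4-C5, and no pair of atoms joined on the left is parted on the right. What gives way is multiple bonding. C9-N3 is drawn as a triple bond in the nitrile oxide and drops to a double bond in the product. C8-C5 is the alkene double bond of the vinyl ketone and drops to a single bond.

The nitrile oxide `[O-:4][N+:3]#[C:9]Cl` has chlorine on C9, and its chain runs on through N3 to O4, with a formal positive charge on N3 and a formal negative charge on O4. It offers three atoms to the new ring: C9, N3 and O4. The vinyl ketone `[CH2:8]=[CH:5]C(=O)C(C)C` offers two. C5 is the alkene carbon joined to the carbonyl group, whose other substituent is an isopropyl group, and C8 is the terminal methylene end. The labels pair the ends: C9 goes to C8 and O4 goes to C5, so the carbonyl group ends up on the carbon that bears the ring oxygen.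

The product `CC(C)C(=O)[C@H:5]1[CH2:8][C:9](Cl)=[N:3][O:4]1` is a five-membered ring that runs O4, N3, C9, C8, C5 and back to O4. Chlorine stays on C9, C8 is now a ring methylene, and C5 bears a hydrogen, the acyl group and a defined configuration, as drawn. The formal charges of the nitrile oxide are gone from the drawn product. All of this happens in the same step: at the saddle point the reacting atoms form a ring of five atoms, and the carbonyl group of the vinyl ketone is s-cis to the reacting double bond.

Energies are electronic, at B3LYP-D3(BJ)/def2-SVP; the barrier is counted from the complex of the two partners; each number in a solvent rests on single points at the gas-phase geometries and is set against the gas phase; 0.5 kcal/mol or less counts as about the same. The calculation gives this step a barrier of 7.7 kcal/mol in the gas phase. The conductor-like model lowers the barrier by 0.1 kcal/mol in acetonitrile and leaves it unchanged to the tenth of a kcal/mol in toluene: both count as about the same as in the gas phase. SMD lowers the barrier by 0.7 kcal/mol in acetonitrile and lowers it by 0.4 kcal/mol in toluene: the second counts as about the same as in the gas phase. Between the conductor-like model and SMD the barrier differs most for acetonitrile: by 0.6 kcal/mol, SMD's being the lower. Charges are IAO charges. The labelled atoms are C9, N3 and O4 of the nitrile oxide and C5 and C8 of the vinyl ketone: at them C9-C8 and O4-C5 form, C9-N3 drops to a double bond, C8-C5 drops to a single bond, and O4-N3 is drawn as a single bond on both sides. The labelled atoms bear 0.18 e less charge, whatever its sign, at the transition state than at the reactant end of the path. Take 100 steps computed alike whose labelled atoms bear over 0.10 e less charge, signs aside, at the transition state: acetonitrile in the conductor-like model lowers the barrier in 31 of them, leaves it about the same in 37 and raises it in 32; this step is among the 37 with about the same barrier; in SMD acetonitrile lowers this step's barrier.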